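`[H]/[N:6]=[C:5](\C)[C:1]12C[CH:3]1C2.[H][H]`

I start with the bonds. C3-Ha forms. N6-Hb forms. Hb-Ha breaks. C3-C1 breaks. That is the whole list of bonds made and broken, and I write the reaction down to keep the labels straight: `[H]/[N:6]=[C:5](\C)[C:1]12C[CH:3]1C2.[H][H]>>C[C:5]([NH2:6])=[C:1]1C[CH2:3]C1`.

Now the structures. The imine is `[H]/[N:6]=[C:5](\C)[C:1]12C[CH:3]1C2`. C1 carries the imine carbon C5. C1 and C3 are the two bridgeheads, joined to each other and also through two methylene groups. N6 is doubly bonded to C5 and bears one hydrogen. The other partner is `[H][H]`, nothing but Hb and Ha.

The product is `C[C:5]([NH2:6])=[C:1]1C[CH2:3]C1`. N6 now holds Hb, and C3 holds Ha. With C3-C1 gone, the two methylene bridges still link C1 and C3, so a four-membered ring is left. In the drawing, C5-N6 drops to a single bond. C1-C5 rises to a double bond.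

I count the atoms that take part: C3, C1, C5, N6, Hb, Ha. The reacting atoms form a ring of six at the transition state.

What is open? How high is the climb? Where on the path does the transition state lie? Do the two bonds to hydrogen change together or one after the other? Is there a single stage?

I need conventions. On the energies, barriers are counted from the complex of the two partners; unless something else is named they are given in electronic energy, in the gas phase, at B3LYP-D3(BJ)/def2-SVP. On the bonds, the bond orders are of Wiberg's kind, in the IAO basis.

I walk the path from the reactant end. I stop at a point near the middle and look at four things: the gap from Ha to C3, the gap from Hb to N6, the length of the dihydrogen bond, and the bridgehead bond. In the calculation, 51% into the stretch of the path in which the bonds change, the electronic energy at B3LYP-D3(BJ)/def2-SVP in the gas phase stands at 46.4 kcal/mol above the complex of the two partners; C3-Ha is 1.73 Å long (bond order 0.23), N6-Hb is 1.54 Å long (0.26), Hb-Ha is 0.87 Å long (0.66), C3-C1 is 1.74 Å long (0.54).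

Where is the top? I find that the transition state lies at 59% of the stretch of the path in which the bonds change. By another measure, judged by how far the bond changes have come, the transition state is central.

How high is it? The path's own top corresponds to a barrier in electronic energy above the complex of the two partners at B3LYP-D3(BJ)/def2-SVP in the gas phase that comes to 47.9 kcal/mol. The single-point energy on the same geometries yields a barrier in electronic energy above the complex of the two partners at ωB97M-V/def2-TZVP//B3LYP-D3(BJ)/def2-SVP in the gas phase that comes to 54.7 kcal/mol.

Next, the sequence. I take the two new bonds to hydrogen. The computed path shows that along the path N6-Hb and C3-Ha change together. I add the bond of the dihydrogen partner, and along the path Hb-Ha and C3-Ha change together. As for the number of stages, the path has a single stage.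

Last, I go to the product end. I look at the same four distances again, and at where the energy stands. Here, 98% into the stretch of the path in which the bonds change, the electronic energy at B3LYP-D3(BJ)/def2-SVP in the gas phase stands at 0.7 kcal/mol above the complex of the two partners; C3-Ha is 1.15 Å long (bond order 0.92), N6-Hb is 1.04 Å long (0.89), Hb-Ha is 1.64 Å long (0.02), C3-C1 is 1.84 Å long (0.11).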